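In `CN(C)C(=O)[C:10]1=[CH:5][C@H:6]2[O:7][C:4](=O)[C@:3]1(C(F)(F)F)[CH:8]=[CH:11]2>>O=[C:4]=[O:7].CN(C)C(=O)[c:10]1[c:3](C(F)(F)F)[cH:8][cH:11][cH:6][cH:5]1`, the trifluoromethyl group sits on C3, a carbon with four carbon neighbours: that group, the carbonyl carbon C4, and the ring carbons C8 and C10. C10, next to C3, carries the dimethylamide group and a double bond to C5, which bears one hydrogen. C6 bears one hydrogen and is joined to C5, C11 and the ester oxygen O7. The ester link runs from C6 through O7 to C4 and on to C3, and C4 carries its carbonyl oxygen. C8 and C11, each with one hydrogen, are joined by a double bond. C3-C4 breaks and C6-O7 breaks, and C4 leaves with its two oxygens as carbon dioxide, in which O7-C4 rises to a double bond. In the carbon ring, C3-C8, C3-C10, C11-C6 and C6-C5 gain double-bond character, while C8-C11 and C10-C5 drop from double bonds to bonds of a benzene ring. That ring is what is new in the second product: C3 now bears the trifluoromethyl group as its one substituent, and C6 a hydrogen as its one substituent.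

This reaction's class has a card (a summary in numbers, counted over reactions of one class), which rests on 30 reactions of our own computing; each is, as drawn, a retro-Diels-Alder loss of carbon dioxide from the bicyclic adduct of a 2-pyrone and an alkyne; without exception they start from the adduct of a 2-pyrone with one group at position 3, and a terminal alkyne; their size: 16 to 22 non-hydrogen atoms in all. The level is ωB97M-V/def2-TZVP//B3LYP-D3(BJ)/def2-SVP in the gas phase, the energies are electronic, and a barrier counts from the minimum at the reactant end of the path. From 17.3 kcal/mol to 20.0 kcal/mol run the middle eight tenths of the card's barriers; the median of all is 18.9 kcal/mol. How far the median of the others carries as an estimate, the members show: left out in turn and given it, they are missed by 0.7 kcal/mol on the mean; for 97% of them it lies within two kcal/mol. For this reaction the estimate, the median of the other members, is 18.8 kcal/mol. The calculation on this reaction itself puts the barrier at 18.9 kcal/mol. Of the card's barriers eight in ten fill a range, and this one lies inside it. 0.1 kcal/mol too low: so the estimate came out, a miss smaller than the card's mean error of 0.7 kcal/mol. At the saddle point, C3-C4: between 1.76 Å and 1.84 Å in eight of ten of the card's reactions, 1.79 Å by the card's estimate, 1.77 Å in the calculation; C6-O7: between 1.86 Å and 1.92 Å in eight of ten of the card's reactions, 1.90 Å by the card's estimate, 1.92 Å in the calculation.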